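`c1ccc([C:1]#[N+:2][CH2-:3])cc1.Fc1ccccc1[C:8]#[CH:5]`

For the step below, which bonds change between which labelled atoms, and how does its barrier depend on the calculation behind it?

A phenyl ring sits on C1, a fluorophenyl ring with its fluorine ortho to the alkyne sits on C8, and C3 and C5 carry hydrogen alone in `c1ccc([C:1]#[N+:2][CH2-:3])cc1.Fc1ccccc1[C:8]#[CH:5]>>Fc1ccccc1[C:8]1=[CH:5][C:1](c2ccccc2)=[N:2][CH2:3]1`. As drawn, from left to right, this step is a 1,3-dipolar cycloaddition of a nitrile ylide to an alkyne.

The ylide `c1ccc([C:1]#[N+:2][CH2-:3])cc1` is a chain of three heavy atoms: C1, N2 and C3. C1 is joined to N2 by a triple bond as drawn and bears the phenyl ring. N2 carries the formal positive charge and has no substituent beyond its two neighbours. C3 is a methylene end with the formal negative charge. The alkyne `Fc1ccccc1[C:8]#[CH:5]` has its triple bond between C5 and C8. C5 is the terminal carbon and bears one hydrogen. C8 bears the aryl ring, whose fluorine stands on the ring carbon next to the one joined to C8.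

Two bonds form. C1-C5 joins the phenyl-bearing carbon of the ylide to the hydrogen-bearing carbon of the alkyne, and C3-C8 joins the methylene end to the aryl-bearing carbon. C5-C8, a triple bond in the alkyne, is a double bond in the product. The formal charges of the ylide are gone in `Fc1ccccc1[C:8]1=[CH:5][C:1](c2ccccc2)=[N:2][CH2:3]1`, which holds a five-membered ring of four carbons and one nitrogen. In this ring C1 bears the phenyl ring and a carbon-nitrogen double bond, C3 is a methylene group between N2 and C8, C8 bears the aryl ring, and C5 keeps its hydrogen.

Barriers from the separated molecules, in electronic energy, in the gas phase, on geometries optimised at B3LYP-D3(BJ)/def2-SVP. At B3LYP-D3(BJ)/def2-SVP this step's barrier is 3.2 kcal/mol, at B3LYP-D3(BJ)/def2-TZVP 5.4 kcal/mol: a move by +2.2 kcal/mol. Among the 31 steps of its class computed alike the median move is +1.6 kcal/mol; between +1.5 kcal/mol and +2.2 kcal/mol lie eight of ten: this step lies at the upper edge of that span. For a next step of this class computed alike: add the class's median to the barrier at B3LYP-D3(BJ)/def2-SVP and allow for 0.6 kcal/mol: in eight of ten or more of these steps the sum lay that near the barrier at B3LYP-D3(BJ)/def2-TZVP. On this step itself 3.2 kcal/mol with the median added gives 4.8 kcal/mol, 0.6 kcal/mol from the 5.4 kcal/mol at B3LYP-D3(BJ)/def2-TZVP: within that allowance; without the median added the miss is 2.2 kcal/mol; this step is itself among the 31 steps counted.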